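Here is the step I am asking about, `o1nc(nc1-c1cccc(NC(=O)Nc2[cH:7][cH:1][c:6](c(c2)Cl)NC(=O)C)c1)-c1c(Cl)cc(cc1)NC(c1cnccc1)=O.[CH3:5]>>c1(Cl)c(ccc(c1)NC(=O)c1cnccc1)-c1noc(-c2cc(NC(NC3C=C(Cl)[C:6]([C@H:1]([CH3:5])[CH:7]=3)NC(C)=O)=O)ccc2)n1`: how high is its barrier, and how long is the new bond at the transition state?

On seeing the structures, the forecaster thought that C1 should be open to the methyl radical because it carries no substituent. The change drawn is an addition of a small carbon radical to a carbon of a six-membered aromatic ring. Let us read the drawing. C1 is a ring carbon bearing a hydrogen, and its ring neighbours are C6, which carries the acetamido nitrogen, and C7. The bond C1-C5 forms, and C6-C1 and C1-C7 each drop to a single bond. The product as drawn carries its unpaired electron on C6, and C1 bears the methyl group.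

The forecaster reasoned that the new carbon-carbon sigma bond would more than repay the loss of the ring's aromatic character, so the step should be clearly exothermic. A step like that should have an early transition state, in which the ring would be only slightly puckered. The forecaster judged the methyl radical to be weakly nucleophilic and not very selective. The substituents should therefore lower the barrier only modestly relative to plain benzene. The twist of the acetamido group might offset part of that gain. The forecaster reasoned that joining two species into one would cost translational and rotational entropy, and that soft modes at the transition state would return part of it. That cost should come on top of the electronic barrier. With an early transition state, the forming C1-C5 bond should remain long.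

Now for what the calculation says. For these numbers, the measure is gas-phase free energy (298 K, 1 atm, low modes treated after Grimme), from the isolated molecules. Behind both geometries and energies stands OrbMol v2 (a neural network potential).

This step has a reaction energy that comes to -3.8 kcal/mol between the separated, relaxed molecules of the two sides. For the climb itself, the calculation gives a barrier that comes to 18.5 kcal/mol. The blind forecast of 17.0 kcal/mol for the barrier lay 1.5 kcal/mol too low. The path began from one initial conformer.

Look at the ring bonds on either side of C1, which show C6-C1 of length 1.39 Å at the reactant end and a C1-C7 distance of 1.39 Å at the start of the path. Next come a C6-C1 distance of 1.42 Å at the transition state and a C1-C7 distance of 1.41 Å in the transition state. The same two ring bonds then show a C6-C1 length of 1.50 Å at the product end and a C1-C7 distance of 1.50 Å at the path's product end. The new bond shows C1-C5 at 1.55 Å in the path's last minimum. Against that stands a C1-C5 distance of 2.19 Å in the transition structure. The guess of 2.30 Å for C1-C5 came out 0.11 Å too long. The potential imitates ωB97M-V/def2-TZVPD. A fit to DFT on steps of this kind raised the energy of the separated reactants by four tenths of a kcal/mol.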